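`C[CH:9](C)[S:7][S@@:8](c1ccccc1Cl)=[O:1]`

A student asks: what does changing the aryl group on S8 do to this elimination?

Start with the drawing: `C[CH:9](C)[S:7][S@@:8](c1ccccc1Cl)=[O:1]>>C[C:9](C)=[S:7].Clc1ccccc1[S:8][OH:1]`. S8 carries O1 and the 2-chlorophenyl ring and is joined to S7. S7 is joined to C9, and C9 carries H9 and two methyl groups. As drawn, H9-O1 forms, while H9-C9 and S7-S8 break, and the reacting atoms form a ring of five atoms. The other member starts from `C[CH:9](C)[S:7][S@@:8](=[O:1])c1cccc(C(F)(F)F)c1`, with a 3-(trifluoromethyl)phenyl group on S8 in the place of the 2-chlorophenyl group. The varied group therefore sits directly on S8, an atom that loses a bond. S8 also bears O1, the atom that takes up H9.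

Here is what one would expect from these structures. The forecaster reasoned that S8 and O1 would carry growing negative character at the transition state. An aryl group that pulls electrons should then lower the barrier somewhat. Both groups were expected to pull electrons, and the two barriers should be close. The forecaster expected chlorine to exert its pull from a closer distance than the meta trifluoromethyl group. Chlorine should also press on the sulfinyl group in the reactant, and that pressure should ease as S7-S8 lengthens. The trifluoromethyl group was thought to act purely through the ring. The forecaster concluded that the 2-chlorophenyl member would have the lower barrier and put a figure on the gap.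

The setting, unless another is named: electronic energy, ωB97M-V/def2-TZVP//B3LYP-D3(BJ)/def2-SVP, the gas phase, with a barrier measured from the reactant at its lowest located minimum. The blind forecast that the 2-chlorophenyl member would have the lower barrier holds: the barrier in electronic energy above the reactant at its lowest located minimum at ωB97M-V/def2-TZVP//B3LYP-D3(BJ)/def2-SVP in the gas phase for the 3-(trifluoromethyl)phenyl member, 29.8 kcal/mol, is higher than that for the 2-chlorophenyl member, 28.3 kcal/mol. On the size of the gap, the blind forecast of 1.2 kcal/mol for the gap by which the 2-chlorophenyl member would lie below the other, both barriers taken in electronic energy above the reactant at its lowest located minimum at ωB97M-V/def2-TZVP//B3LYP-D3(BJ)/def2-SVP in the gas phase, came out 0.3 kcal/mol too small, which counts as a hit. Going from one member to the other, the barrier in electronic energy above the reactant at its lowest located minimum at ωB97M-V/def2-TZVP//B3LYP-D3(BJ)/def2-SVP in the gas phase of the 3-(trifluoromethyl)phenyl member lies 1.5 kcal/mol above that of the 2-chlorophenyl member.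

Now the transition states. The bond orders are of Wiberg's kind, in the IAO basis, at B3LYP-D3(BJ)/def2-SVP. Start with S7-S8, the bond on the varied atom, and take H9-C9 and H9-O1 beside it: the two members are about the same in the H9-O1 distance, the H9-C9 distance, the S7-S8 distance, the mean share of their change in bond order that the three forming and breaking bonds have made and the synchronicity, all at the transition state. Inside each member the bonds can also be compared with one another. At the transition state of the 2-chlorophenyl member, H9-O1, H9-C9 and S7-S8 are about equally far along. At the transition state of the 3-(trifluoromethyl)phenyl member, H9-O1 and H9-C9 are about equally far along, and S7-S8 and H9-C9 are about equally far along at the transition state of the 3-(trifluoromethyl)phenyl member. Along the path, the transition state is central in both members.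

Where the step ends is the next question: the reaction energy in electronic energy between the separate, relaxed molecules of the two sides at ωB97M-V/def2-TZVP//B3LYP-D3(BJ)/def2-SVP in the gas phase for the 3-(trifluoromethyl)phenyl member, 16.1 kcal/mol, is higher than that for the 2-chlorophenyl member, 14.9 kcal/mol. One pair of barriers remains: the barrier in electronic energy above the reactant at its lowest located minimum at B3LYP-D3(BJ)/def2-SVP in the gas phase for the 2-chlorophenyl member, 16.4 kcal/mol, and that for the 3-(trifluoromethyl)phenyl member, 16.7 kcal/mol, are about the same.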